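A: Bonds to make and break: `C[C:5](/[CH:8]=[CH:1]/Oc1ccccc1)=[N+:3]=[N-:6]>>C[C:5]1=[CH:8][C@@H:1](Oc2ccccc2)[N:6]=[N:3]1`. C1-N6 forms, and no bond is drawn as breaking.

B: One new bond, then. What happens along the rest of the chain?

A: C1-C8 drops to a single bond, C5-N3 drops to a single bond, and C8-C5 rises to a double bond. N3-N6 is drawn double on both sides.

B: And the groups on the chain?

A: The methyl group stays on C5 and the phenoxy group stays on C1, which now also holds N6. The atoms C1, C8, C5, N3 and N6 all end up in the ring. The left side is an open chain and the right side a five-membered ring. The formal charges on N3 and N6 of the reactant are gone in the product.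

A: The step drawn here, read from left to right, is a 1,5-electrocyclisation of a vinyldiazo compound to a 3H-pyrazole.

B: So what stands open? How high is the saddle point above the reactant, and how many numbers can go by the name of that barrier? Does the figure move when the level changes while the structures stay put? And what does the step deliver at its end?

A: Begin with one convention. Unless something else is named, an energy here is an electronic energy at ωB97M-V/def2-TZVP on geometries from B3LYP-D3(BJ)/def2-SVP in the gas phase and a barrier is counted from the reactant at its lowest located minimum.

B: Then what is the figure?

A: The step has a 24.4 kcal/mol barrier above the reactant at its lowest located minimum, in electronic energy at ωB97M-V/def2-TZVP//B3LYP-D3(BJ)/def2-SVP in the gas phase.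

B: Keep those geometries and change only the level. What comes out?

A: With the saddle point and the minima on both sides kept as optimised at B3LYP-D3(BJ)/def2-SVP, the barrier in electronic energy above the reactant at its lowest located minimum in the gas phase comes to 24.3 kcal/mol at B3LYP-D3(BJ)/def2-SVP, 28.3 kcal/mol at M06-2X/def2-TZVP, 24.4 kcal/mol at PBE0-D3(BJ)/def2-TZVP, 26.1 kcal/mol at ωB97X-D/def2-TZVP and 24.4 kcal/mol at ωB97M-V/def2-TZVP.

B: Now set each against the level that made the geometries. Where do we start?

A: Take them in turn. From B3LYP-D3(BJ)/def2-SVP to M06-2X/def2-TZVP//B3LYP-D3(BJ)/def2-SVP the barrier, counted from the reactant at its lowest located minimum, rises by 4.0 kcal/mol; both barriers are in electronic energy in the gas phase.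

B: The next one?

A: From B3LYP-D3(BJ)/def2-SVP to PBE0-D3(BJ)/def2-TZVP//B3LYP-D3(BJ)/def2-SVP the barrier, counted from the reactant at its lowest located minimum, moves by 0.1 kcal/mol: the two values count as about the same; both barriers are in electronic energy in the gas phase.

B: And the third?

A: From B3LYP-D3(BJ)/def2-SVP to ωB97X-D/def2-TZVP//B3LYP-D3(BJ)/def2-SVP the barrier, counted from the reactant at its lowest located minimum, rises by 1.8 kcal/mol; both barriers are in electronic energy in the gas phase.

B: Where does the step lead, then?

A: The step has a -5.5 kcal/mol reaction energy between the minima at the two ends of the path, in electronic energy at B3LYP-D3(BJ)/def2-SVP in the gas phase. The same step shows a -14.1 kcal/mol reaction energy between the minima at the two ends of the path, in electronic energy at ωB97M-V/def2-TZVP//B3LYP-D3(BJ)/def2-SVP in the gas phase.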